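`C=C[N:3]=[N+:7]=[N-:2].CO[C:6]1=[CH:5]CCC1=O`

Five atoms make up the ring in which the bonds change: N3, N7 and N2 of the azide, C5 and C6 of the alkene. The reaction as drawn is `C=C[N:3]=[N+:7]=[N-:2].CO[C:6]1=[CH:5]CCC1=O>>C=C[N:3]1[N:7]=[N:2][C@@H:5]2CCC(=O)[C@:6]12OC`. As drawn, from left to right, this step is a 1,3-dipolar cycloaddition of an azide to an alkene. In the azide `C=C[N:3]=[N+:7]=[N-:2]`, the chain of three nitrogens runs from N3, which carries the ethenyl group, through the central N7 to the terminal N2. The alkene `CO[C:6]1=[CH:5]CCC1=O` is a ring of five carbons with a ketone group. C6 carries the methoxy group and is bonded to the ketone carbon; C5 carries one hydrogen and is bonded to a methylene carbon.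

Two bonds form: N3-C6 and N2-C5. N3 joins C6 and N2 joins C5, so the three nitrogens and the two alkene carbons close a new ring of five atoms, fused to the carbon ring at C6-C5. The product is `C=C[N:3]1[N:7]=[N:2][C@@H:5]2CCC(=O)[C@@:6]21OC`. C6-C5 drops to a single bond, and N3-N7 drops to a single bond as well. C6 is then bonded to N3, the methoxy oxygen, the ketone carbon and C5. What stays open is how high the climb is, where along the path the transition state lies, and how the two new bonds share the change.

Energies are given in electronic energy at B3LYP-D3(BJ)/def2-SVP in the gas phase and a barrier is counted from the complex of the two partners, unless something else is named. The bond orders are of Wiberg's kind, in the IAO basis. The atom pairs to watch are N3 with C6 and N2 with C5. The point at 25% of the stretch of the path in which the bonds change has an electronic energy at B3LYP-D3(BJ)/def2-SVP in the gas phase of 16.0 kcal/mol above the complex of the two partners, with 2.41 Å for N3-C6 (bond order 0.13), 2.13 Å for N2-C5 (0.30).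

Where does the transition state lie on this path? The transition state comes at 35% of the stretch of the path in which the bonds change. Judged by how far the bond changes have come at the transition state, 34% on average (under 40% early, over 60% late), the transition state is early; the per cent of the stretch says where it lies on the way, which is another measure. How high does it stand for the ring of N3, N7, N2, C5 and C6? In the calculation the climb comes to a 17.2 kcal/mol barrier above the complex of the two partners, in electronic energy at B3LYP-D3(BJ)/def2-SVP in the gas phase. Beside it stands a 22.6 kcal/mol barrier above the complex of the two partners, in electronic energy at ωB97M-V/def2-TZVP//B3LYP-D3(BJ)/def2-SVP in the gas phase.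

Do N3-C6 and N2-C5 change together or one after the other? Along the path N3-C6 lags behind N2-C5. Per bond, N2-C5 has made half of its change by 37% of the stretch of the path in which the bonds change, and N3-C6 has made half of its change by 68% of that stretch. The path runs in one stage.

The bonds to look at here are N3-C6 and N2-C5, with C6 and C5 as the carbons of the new ring. The point at 97% of the stretch of the path in which the bonds change has an electronic energy at B3LYP-D3(BJ)/def2-SVP in the gas phase of 7.1 kcal/mol below the complex of the two partners, with 1.61 Å for N3-C6 (bond order 0.82), 1.48 Å for N2-C5 (0.97). The point at 97% of that stretch is not the path's end: its energy stands 8.0 kcal/mol above the minimum at the product end of the path. The step has a -15.1 kcal/mol reaction energy between the minima at the two ends of the path, in electronic energy at B3LYP-D3(BJ)/def2-SVP in the gas phase.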